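What happens when the methyl group on this boron ring meets a carboxylic acid, and how high is the climb?

Start with the drawing: `C1CO[B:2]([CH3:7])O1.C1COC([C:8](=[O:5])[OH:9])O1>>[CH4:7].C1COC([C:8]([O:5][B:2]2OCCO2)=[O:9])O1`. On the left, B2 sits in a five-membered ring between two oxygens and carries the methyl carbon C7. In the acid, C8 carries O5 by a double bond and O9 by a single bond, O9 holds H9, and C8 is joined to a carbon of a second five-membered ring with two oxygens. Two bonds form, B2-O5 and C7-H9, and two break, B2-C7 and H9-O9. As drawn, from left to right, this step is a protonolysis of a carbon-boron bond by a carboxylic acid through a six-membered ring.

The forecaster reasoned that the empty orbital on B2 would take up O5 as the two partners met. It thought that this coordination would be a gentle motion of low cost. The forecaster concluded that B2-O5 would change before B2-C7. It reasoned that C7 would be a poor acceptor of H9, with no lone pair and no pi system to offer. It expected the barrier to be set by the strength of B2-C7 and the poor polarizability of C7. The forecaster judged that the transition state would be late, dominated by the shift of H9 and the breaking of B2-C7. It concluded that the path would run in two stages, a dative association through O5 and then the shift of H9 with the rupture of B2-C7.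

For what the calculation gives, unless something else is named, barriers are counted from the complex of the two partners and given in electronic energy, in the gas phase, at B3LYP-D3(BJ)/def2-SVP. Bond orders are Wiberg bond orders in the IAO basis and charges are IAO charges.

Keep your eye on B2 and O5. In the calculation, 26% into the stretch of the path in which the bonds change, the electronic energy at B3LYP-D3(BJ)/def2-SVP in the gas phase stands at 21.1 kcal/mol above the complex of the two partners; B2-O5 is 1.80 Å long (bond order 0.42), C7-H9 is 2.04 Å long (0.03), B2-C7 is 1.61 Å long (0.93), H9-O9 is 0.98 Å long (0.77). At this level, and counted from that complex, the coordination of O5 to B2 costs more than the forecaster expected.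

Where does the transition state lie? 63% of the stretch of the path in which the bonds change lies before the transition state. The blind forecast that the transition state would be late does not hold: at the transition state the four forming and breaking bonds stand, on average, at 49% of their change in bond order; under 40% counts as early and over 60% as late, so it is central; the per cent of the stretch measures something else, the place on the way.

How high does it stand? The calculation gives a barrier of 37.0 kcal/mol in electronic energy above the complex of the two partners at ωB97M-V/def2-TZVP//B3LYP-D3(BJ)/def2-SVP in the gas phase. The path's own figure is a barrier of 37.3 kcal/mol in electronic energy above the complex of the two partners at B3LYP-D3(BJ)/def2-SVP in the gas phase. The blind forecast of 30.0 kcal/mol for the barrier in electronic energy above the complex of the two partners at B3LYP-D3(BJ)/def2-SVP in the gas phase turned out 7.3 kcal/mol too low.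

Do the four bonds change together or one after the other? The blind forecast that B2-O5 would change before B2-C7 along the path has the numbers leaning its way: they put B2-O5 ahead, though not by enough on every measure for a firm call. B2-O5 is half changed at 42% of the stretch of the path in which the bonds change, and B2-C7 is half changed at 65% of that stretch.

And how many stages does the path show? The blind forecast that the path would run in two stages does not hold: the path has a single stage.

Turn now to B2-C7 and H9-O9. 74% into the stretch of the path in which the bonds change, the electronic energy at B3LYP-D3(BJ)/def2-SVP in the gas phase stands at 28.5 kcal/mol above the complex of the two partners; B2-O5 is 1.47 Å long (bond order 0.83), C7-H9 is 1.12 Å long (0.68), B2-C7 is 1.98 Å long (0.30), H9-O9 is 1.63 Å long (0.10). At 74% of that stretch the path is not yet at its end: the energy there lies 38.8 kcal/mol above the minimum at the product end of the path. Next comes a reaction energy of -10.3 kcal/mol in electronic energy between the minima at the two ends of the path at B3LYP-D3(BJ)/def2-SVP in the gas phase.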